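Let us put the step on the board and read it slowly: `[CH:1]#[N+:6][NH-:3].c1cc([C:5]#[CH:9])co1>>c1cc(-[c:5]2[nH:3][n:6][cH:1][cH:9]2)co1`. On the left we have `[CH:1]#[N+:6][NH-:3]`. C1 carries one hydrogen and a triple bond to N6, N6 bears the formal positive charge, and its neighbour N3 carries one hydrogen and the formal negative charge. Its partner is `c1cc([C:5]#[CH:9])co1`, where C5 carries the furan ring and the terminal carbon C9 carries one hydrogen. Two bonds must form, C1-C9 and N3-C5. We can see in the drawn product a new five-membered ring, in which N3 and N6 stand side by side and the furan ring hangs on C5. The step drawn here, read from left to right, is a 1,3-dipolar cycloaddition of a nitrile imine to an alkyne.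

How high is the saddle point on this path, and how far does that number differ from level to level? The saddle point, where the reacting atoms form a ring of five atoms, and the minima on both sides are optimised at B3LYP-D3(BJ)/def2-SVP. Every other level is a single point on those geometries. Here the level is B3LYP-D3(BJ)/def2-SVP in the gas phase, energies are told in electronic energy and a barrier is measured from the separated molecules, save where something else is named. For our starting number, the calculation gives a barrier of 5.8 kcal/mol in electronic energy above the separated molecules at B3LYP-D3(BJ)/def2-SVP in the gas phase.

What do the other levels give for this saddle point? Our first single point yields a barrier of 9.5 kcal/mol in electronic energy above the separated molecules at B3LYP/6-31G(d)//B3LYP-D3(BJ)/def2-SVP in the gas phase. The second brings a barrier of 8.1 kcal/mol in electronic energy above the separated molecules at B3LYP-D3(BJ)/def2-TZVP//B3LYP-D3(BJ)/def2-SVP in the gas phase. Moving to the other functional, we write down a barrier of 9.3 kcal/mol in electronic energy above the separated molecules at ωB97X-D/6-311+G(d,p)//B3LYP-D3(BJ)/def2-SVP in the gas phase. The last entry on our board is a barrier of 10.9 kcal/mol in electronic energy above the separated molecules at ωB97X-D/def2-TZVP//B3LYP-D3(BJ)/def2-SVP in the gas phase.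

Now the two ends of the step, reactants and product. We begin from a reaction energy that comes to -109.7 kcal/mol in electronic energy between the separate, relaxed molecules of the two sides at B3LYP-D3(BJ)/def2-SVP in the gas phase. Beside it we write a reaction energy that comes to -105.4 kcal/mol in electronic energy between the separate, relaxed molecules of the two sides at B3LYP/6-31G(d)//B3LYP-D3(BJ)/def2-SVP in the gas phase. Then comes a reaction energy that comes to -101.8 kcal/mol in electronic energy between the separate, relaxed molecules of the two sides at B3LYP-D3(BJ)/def2-TZVP//B3LYP-D3(BJ)/def2-SVP in the gas phase. The next entry is a reaction energy that comes to -111.7 kcal/mol in electronic energy between the separate, relaxed molecules of the two sides at ωB97X-D/6-311+G(d,p)//B3LYP-D3(BJ)/def2-SVP in the gas phase. We close this column with a reaction energy that comes to -110.4 kcal/mol in electronic energy between the separate, relaxed molecules of the two sides at ωB97X-D/def2-TZVP//B3LYP-D3(BJ)/def2-SVP in the gas phase.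

Back to the barrier, and let us take the shifts in the same order. To begin, set against B3LYP-D3(BJ)/def2-SVP, B3LYP/6-31G(d)//B3LYP-D3(BJ)/def2-SVP raises the barrier, counted from the separated molecules, by 3.7 kcal/mol; both barriers are in electronic energy in the gas phase. For the second entry, set against B3LYP-D3(BJ)/def2-SVP, B3LYP-D3(BJ)/def2-TZVP//B3LYP-D3(BJ)/def2-SVP raises the barrier, counted from the separated molecules, by 2.3 kcal/mol; both barriers are in electronic energy in the gas phase. Then, for the third, set against B3LYP-D3(BJ)/def2-SVP, ωB97X-D/6-311+G(d,p)//B3LYP-D3(BJ)/def2-SVP raises the barrier, counted from the separated molecules, by 3.5 kcal/mol; both barriers are in electronic energy in the gas phase. And for the fourth, set against B3LYP-D3(BJ)/def2-SVP, ωB97X-D/def2-TZVP//B3LYP-D3(BJ)/def2-SVP raises the barrier, counted from the separated molecules, by 5.1 kcal/mol; both barriers are in electronic energy in the gas phase.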